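Which bonds have to be made and broken here, and between which labelled atoms? Read them off the reaction as drawn: `O=[N+]([O-])c1cccc([C@H:7]2[CH:1]=[CH:6][CH2:5][C:9](=O)[O:3]2)c1>>O=[C:9]=[O:3].O=[N+]([O-])c1cccc(/[CH:7]=[CH:1]\[CH:6]=[CH2:5])c1`. As drawn, from left to right, this step is a retro-hetero-Diels-Alder loss of carbon dioxide from a 3,6-dihydro-2-pyranone to a diene.

Two bonds break, C5-C9 and C7-O3. Which bonds are new on the product side? None of them joins atoms that were apart in the reactant: C1-C7 rises to a double bond, C5-C6 rises to a double bond, O3-C9 rises to a double bond, and C6-C1 drops to a single bond.

What is the reactant? It is a cyclic ester, a six-membered ring of five carbons and one oxygen. What sits on the ring atoms? C9 is the carbonyl carbon, bonded to O3 and C5, and its doubly bonded oxygen carries no label. C5 is a methylene carbon with two hydrogens, bonded to C9 and C6. C1 and C6 carry one hydrogen each and share the ring's double bond. C7 carries one hydrogen and a meta-nitrophenyl group, is bonded to O3 and C1, and is the ring's one stereocentre.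

And the product side? You find two separate molecules there. One is carbon dioxide, built from C9, O3 and the carbonyl oxygen. The other is an open-chain diene running C7, C1, C6, C5, with the aryl group at the C7 end and a methylene group at the C5 end. Its C1-C7 double bond is drawn with the aryl group and C6 cis to each other.

Only the level of the energy changes: the geometries are those of B3LYP-D3(BJ)/def2-SVP; the energies are electronic, in the gas phase; reaction energies are differences between the separate, relaxed molecules of the two sides. This step's reaction energy is -0.9 kcal/mol at B3LYP-D3(BJ)/def2-SVP and -7.6 kcal/mol at B3LYP-D3(BJ)/def2-TZVP: a shift of -6.7 kcal/mol. Within the class, over 492 counted steps, shifts run from -7.1 kcal/mol to -5.9 kcal/mol in eight cases of ten, with a median of -6.4 kcal/mol; this step is among those counted and lies inside that span. For a further step of this class, the estimate of the reaction energy at B3LYP-D3(BJ)/def2-TZVP is the value at B3LYP-D3(BJ)/def2-SVP less 6.4 kcal/mol, give or take 0.7 kcal/mol, that span's farthest reach from its median; that margin is on the change of level alone. Applied to this step, the rule turns -0.9 kcal/mol into -7.3 kcal/mol (less 6.4 kcal/mol); the calculation at B3LYP-D3(BJ)/def2-TZVP has -7.6 kcal/mol; 0.3 kcal/mol apart, inside the margin.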